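Let us put on the board what the forecaster could see, and what it could see nothing of. It had the two drawn structures, the reactant `C=[CH:4][N:3](C(O)[C:5](O)=[O:2])[NH2:9]` and the product `[H]/[N:9]=[N:3]/C(O)[C:5](O)([OH:2])[CH:4]=C`, the bonds that change, and the method. It had no geometry of the saddle point and no energy.

We read the drawing ourselves. In the reactant the vinyl carbon C4 is bonded to N3, and N3 carries the amino nitrogen N9 with its hydrogen H9. N3 also carries a carbon with a hydroxyl group, and that carbon holds the carboxyl carbon C5 with its carbonyl oxygen O2. In the product the vinyl group stands on C5. So N3-C4 breaks and C5-C4 forms. The former H9 is bonded to O2 in the product, so N9-H9 breaks and O2-H9 forms. N3-N9 rises to a double bond, and C5-O2 drops to a single bond. The reacting atoms C4, N3, N9, H9, O2 and C5 form a ring of six at the transition state.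

Now the forecaster's reasoning. The forecaster argued that trading a carboxylic acid and a hydrazine for a diazene and a geminal diol should cost energy. It reasoned that the transition state should therefore look like the product side, with the breaking bonds advanced. For the hydrogen, the forecaster assumed that a transfer from nitrogen to oxygen in a cyclic arrangement would be caught between its two partners at the saddle point. For the heavy atoms, it expected the breaking carbon-nitrogen bond to be stretched beyond its normal length. On the barrier, the forecaster reasoned that a migrating carbon group could bridge poorly between the atom it leaves and the atom it joins. It thought that the acid group would give the departing vinyl carbon no help, and it expected a high barrier on that ground.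

We turn to the geometry. At the saddle point the calculation gives 1.86 Å for C5-C4 and 1.85 Å for O2-H9 and 2.13 Å for N3-C4 and 1.04 Å for N9-H9 at the transition state. For anything beyond lengths we need a convention: charges are IAO charges and bond orders are Wiberg bond orders in the IAO basis, at B3LYP-D3(BJ)/def2-SVP on the data set's geometries. On the carbon transfer the calculation gives that N3-C4 has made 71% of its change in bond order at the transition state, and C5-C4 has made 57% of its change in bond order. On the hydrogen transfer it gives that N9-H9 has made 15% of its change in bond order, and O2-H9 has made 12% of its change in bond order. Setting the two breaking bonds side by side, the bond order of N3-C4 at the transition state, 0.34, is smaller than that of N9-H9, 0.79. For the two forming bonds, the bond order of C5-C4 at the transition state, 0.55, is larger than that of O2-H9, 0.09. The two bonds that only change order come next: the calculation gives an N3-N9 bond order of 1.51 at the transition state and a C5-O2 bond order of 1.39. Averaged over the ring, the four forming and breaking bonds have made 39% of their change in bond order on average.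

Now we need energies, and a word on how they are counted: energies are given in electronic energy at B3LYP-D3/TZVP in the gas phase, unless something else is named, and a barrier is counted from the reactant as the data set optimised it on its own. The energies are the RGD1 data set's own, at B3LYP-D3/TZVP; the set assigned the saddle point to this reaction with a trained classifier and reports no path followed from it at a DFT level; bond orders and charges are ours, at B3LYP-D3(BJ)/def2-SVP on the data set's geometries. For the forward step the calculation gives a barrier of 78.2 kcal/mol in electronic energy at B3LYP-D3/TZVP in the gas phase (above the reactant as the data set optimised it on its own). Between the two sides it gives a reaction energy of 18.4 kcal/mol in electronic energy at B3LYP-D3/TZVP in the gas phase (between the molecules of the two sides, each as the data set optimised it on its own). For the way back it gives a 59.8 kcal/mol reverse barrier in electronic energy at B3LYP-D3/TZVP in the gas phase (above the product as the data set optimised it on its own).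

That leaves the verdicts, item by item. On the height: the blind forecast of 48.0 kcal/mol for the barrier in electronic energy at B3LYP-D3/TZVP in the gas phase (above the reactant as the data set optimised it on its own) came out 30.2 kcal/mol too low. On the look of the saddle point: the blind forecast that the transition state would be late does not hold: this is an early transition state. On the carbon-nitrogen bond: the blind forecast of 2.20 Å for N3-C4 at the transition state came out 0.07 Å too long, which counts as a hit. On the bond from nitrogen to hydrogen: the forecast of 1.35 Å for N9-H9 came out 0.31 Å too long.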